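I start with the drawing: `C/[N:8]=[CH:7]/[O:1][c:5]1cccc(-c2ncco2)c1>>C[N:8]([CH:7]=[O:1])[c:5]1cccc(-c2ncco2)c1`. What sits where on the left? C5 is a carbon of a benzene ring, and it carries O1. O1 leads on to C7, which bears one hydrogen. C7 is double-bonded to N8. N8 carries a methyl group. The chain runs C5, O1, C7, N8, and on the left N8 has no bond to C5. The benzene ring has one further substituent, a five-membered ring with one nitrogen and one oxygen, meta to the oxygen-bearing carbon. That substituent looks identical on both sides. Neither structure carries a formal charge.

Now the right side. N8 holds the methyl group, the benzene ring and a formyl group. The benzene ring has moved from O1 to N8.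

The step drawn here, read from left to right, is a Chapman rearrangement.

I list the bond changes. C5-N8 forms. C5-O1 breaks. O1-C7 rises to a double bond. C7-N8 drops to a single bond. Four atoms carry all of this: C5, O1, C7 and N8.

My questions are clear. How high is the saddle point? From which minimum do I count it? What happens to the number when the level changes on the same geometries? Where does the step end in energy?

Before any number, I fix the terms: here the level is ωB97M-V/def2-TZVP//B3LYP-D3(BJ)/def2-SVP in the gas phase, energies are told in electronic energy and a barrier is measured from the reactant at its lowest located minimum, save where something else is named. For the climb, the calculation finds a 44.1 kcal/mol barrier in electronic energy above the reactant at its lowest located minimum at ωB97M-V/def2-TZVP//B3LYP-D3(BJ)/def2-SVP in the gas phase.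

That settles the first question. On to the zero. The path has a minimum of its own at the reactant end, and I can count from there too. Counted that way, the same saddle point carries a 43.8 kcal/mol barrier in electronic energy above the minimum at the reactant end of the path at ωB97M-V/def2-TZVP//B3LYP-D3(BJ)/def2-SVP in the gas phase.

I keep both numbers and move on to the level. Holding the structures still, level after level on the same structures (the saddle point and the minima on both sides, from B3LYP-D3(BJ)/def2-SVP), the barrier in electronic energy above the reactant at its lowest located minimum in the gas phase reads 44.9 kcal/mol at B3LYP-D3(BJ)/def2-SVP, 45.0 kcal/mol at B3LYP/6-31G(d), 43.3 kcal/mol at B3LYP-D3(BJ)/def2-TZVP, 47.4 kcal/mol at M06-2X/def2-TZVP and 44.1 kcal/mol at ωB97M-V/def2-TZVP.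

I take the shifts one by one, each against the level of the geometries. From B3LYP-D3(BJ)/def2-SVP to B3LYP/6-31G(d)//B3LYP-D3(BJ)/def2-SVP the barrier, counted from the reactant at its lowest located minimum, moves by 0.1 kcal/mol: the two values count as about the same; both barriers are in electronic energy in the gas phase. Next, from B3LYP-D3(BJ)/def2-SVP to B3LYP-D3(BJ)/def2-TZVP//B3LYP-D3(BJ)/def2-SVP the barrier, counted from the reactant at its lowest located minimum, falls by 1.6 kcal/mol; both barriers are in electronic energy in the gas phase. Then, from B3LYP-D3(BJ)/def2-SVP to M06-2X/def2-TZVP//B3LYP-D3(BJ)/def2-SVP the barrier, counted from the reactant at its lowest located minimum, rises by 2.5 kcal/mol; both barriers are in electronic energy in the gas phase.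

Now the end of the path, with the formyl group in place on N8.

The step shows a reaction energy that comes to -21.3 kcal/mol in electronic energy between the minima at the two ends of the path at B3LYP-D3(BJ)/def2-SVP in the gas phase.

It also shows a reaction energy that comes to -19.8 kcal/mol in electronic energy between the minima at the two ends of the path at ωB97M-V/def2-TZVP//B3LYP-D3(BJ)/def2-SVP in the gas phase.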